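`CC(=O)/[CH:6]=[N+:3](/C)[O-:4].CO[CH:5]=[CH2:8]`

Let us start with the ring of five atoms in which everything happens: C6, N3 and O4 from one partner, C5 and C8 from the other. On the left of the board we have `CC(=O)/[CH:6]=[N+:3](/C)[O-:4]`. It carries an acetyl group on C6, a methyl group on N3, a formal positive charge on N3 and a formal negative charge on O4. Next to it we have `CO[CH:5]=[CH2:8]`, where the methoxy group sits on C5 and C8 is the methylene end. On the right we draw the product, `CO[C@H:5]1[C@H:6](C(C)=O)[N:3](C)[O:4][CH2:8]1`, a saturated ring of five atoms with the methoxy-bearing carbon bonded to the acetyl-bearing carbon.

We read the changes straight off the drawings. C6-C5 forms. O4-C8 forms. C6-N3 drops to a single bond, and C5-C8 drops to a single bond as well. The formal charges on N3 and O4 are gone in the product. The calculated transition state is the endo one, with the acetyl carbonyl group s-trans to the reacting C6-N3 double bond.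

What do we want to know? Where do the atoms stand at the reactant end of the stretch in which the bonds change, and what is the energy there? How high is the barrier? Where along that stretch does the transition state lie? And do the two new bonds change together or one after the other?

Two conventions go up in the corner of the board. On words, by bond order is meant the Wiberg bond order in the IAO basis. On energies, barriers are counted from the complex of the two partners; unless something else is named they are given in electronic energy, in the gas phase, at B3LYP-D3(BJ)/def2-SVP.

Now we walk the path from the reactant end, keeping our eyes on the two gaps that close the ring, carbon to carbon on one side and oxygen to carbon on the other. In the calculation, 1% into the stretch of the path in which the bonds change, the electronic energy at B3LYP-D3(BJ)/def2-SVP in the gas phase stands at 6.0 kcal/mol above the complex of the two partners; C6-C5 is 2.72 Å long (bond order 0.05), O4-C8 is 2.53 Å long (0.06).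

Next we turn to the top of the profile. How high is the barrier? For this cycloaddition we get a barrier in electronic energy above the complex of the two partners at B3LYP-D3(BJ)/def2-SVP in the gas phase that comes to 19.0 kcal/mol. On the same geometries, the second method yields a barrier in electronic energy above the complex of the two partners at ωB97M-V/def2-TZVP//B3LYP-D3(BJ)/def2-SVP in the gas phase that comes to 21.2 kcal/mol.

Where is that top located? According to the computed path, the transition state comes at 52% of the stretch of the path in which the bonds change.

Then comes the question of the order of the two new bonds, which we settle by following their bond orders all the way along. We find that along the path O4-C8 and C6-C5 change together.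

What remains is the product end, where we look again at the same two contacts in the ring and at the energy. There, 99% into the stretch of the path in which the bonds change, the electronic energy at B3LYP-D3(BJ)/def2-SVP in the gas phase stands at 10.4 kcal/mol below the complex of the two partners; C6-C5 is 1.66 Å long (bond order 0.88), O4-C8 is 1.52 Å long (0.91).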